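Two drawings to start with: `[H]/N=C\[C:1](=O)[O:13][CH2:7][CH2:14]O>>[O:13]=[CH2:7].[H]/N=C\[C:1](=O)[CH2:14]O` is the first reaction, and `[H]/N=[C:2](N)/[N:12]=[C:8](/C)[CH:6](C)[CH3:5]>>C[CH:6]=[CH2:5].C[C:8]#[N:12].[H]/N=[CH:2]\N` is the second reaction. Do the barriers of the hydroxyethyl ester that sheds formaldehyde and of the guanidine-based imine that falls apart into three molecules stay close to each other from the electronic energy through to the free energy?

I read the left side of the first reaction the way I read any substrate, from one end of the chain to the other. It is a single open-chain molecule. At one end sits an imine with a hydrogen on its nitrogen, and the imine carbon carries one hydrogen of its own. That carbon is tied straight to the carbonyl carbon C1. C1 holds a carbonyl oxygen and the ester oxygen O13, and that is the ester group in the middle of the molecule. Past O13 comes a two-carbon tether: the methylene C7 on the oxygen side, then the methylene C14, which carries a free hydroxyl group at the end of the chain.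

Now the right side. Two molecules stand there. One is formaldehyde, built from O13 and C7. The other keeps the imine, keeps C1 with its carbonyl oxygen, and keeps C14 with its hydroxyl group, and in it C14 sits directly on C1. The ester has turned into a hydroxy ketone: imine carbon, then the ketone carbon C1, then the methylene C14 and its hydroxyl group.

Reading the atoms across the arrow, C14-C1 forms, C7-C14 breaks and C1-O13 breaks. C7-O13 rises to a double bond, and formaldehyde carries it away. At the end there is a carbon-carbon bond between the carbonyl carbon and the hydroxyl-bearing methylene that was absent at the start, and a carbonyl group on a carbon that began as a methylene on the ester oxygen. The reacting atoms C1, O13, C7 and C14 form a ring of four atoms at the transition state. Every one of them is a carbon or an oxygen. The hydrogens on C7 and C14 stay on their carbons, and the hydrogens on the imine and the hydroxyl group stay where they are.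

The second reaction also starts from a single open-chain molecule, and this one has no oxygen at all. Its left end is a guanidine unit: C2 carries a nitrogen with one hydrogen, an amino group and the nitrogen N12. N12 is double-bonded to C8. C8 carries a methyl group and an isopropyl group, whose branch carbon is C6. C6 bears one hydrogen, one methyl group with no label and the methyl carbon C5, and H5 is one of the three hydrogens on C5.

Three molecules stand on the right. Propene is built from C6, C5 and the unlabelled methyl group. Acetonitrile is built from C8, N12 and the methyl group that C8 carried all along. Formamidine keeps C2 with its two remaining nitrogens, and the former H5 now sits on C2.

Across the arrow, C2-H5 forms, C5-H5 breaks, C6-C8 breaks and C2-N12 breaks. C6-C5 rises to a double bond, the alkene of propene, and C8-N12 rises to a triple bond, the nitrile of acetonitrile. One bond forms here and three break, and H5 passes from one carbon to another. The reacting atoms C2, H5, C5, C6, C8 and N12 form a ring of six atoms at the transition state.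

Now the two drawings next to each other. Both reactants are open chains with no ring in them, and both carry a nitrogen with one hydrogen, double-bonded to carbon, and that unit comes through unchanged. Both end with new multiple bonds: one carbonyl group in the first reaction, an alkene and a nitrile in the second. The first reaction has three oxygens and one nitrogen, the second three nitrogens and no oxygen. The first gives two molecules, the second three. Bonds to hydrogen can be counted straight off the drawings. The first reactant has seven: one on nitrogen, one on the imine carbon, four on the two methylenes and one on the hydroxyl oxygen. The second reactant has thirteen: three on nitrogen, three on the methyl group of C8, one on C6 and six on the two remaining methyl groups.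

Going by the bonds that change, in the second reaction a hydrogen is among the atoms whose bonds form or break, in the first reaction none is; both start from one molecule and end as more than one; the two are paired because their electronic barriers lie within 5.0 kcal/mol, their heavy atoms within three, they share no molecule and are not of one class.

The level is ωB97M-V/def2-TZVP on geometries from B3LYP-D3(BJ)/def2-SVP in the gas phase throughout; each barrier is counted from the minimum at the reactant end of the path. Zero-point and thermal terms come from a frequency calculation at B3LYP-D3(BJ)/def2-SVP, at 298.15 K.

For the first reaction, in kcal/mol: 96.1 in electronic energy, 92.0 with zero-point energy, 92.3 as an enthalpy, 92.3 as a free energy (harmonic, 1 atm), 92.1 as a free energy (low modes after Grimme, 1 M).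

For the second reaction, in kcal/mol: 96.7 in electronic energy, 91.6 with zero-point energy, 91.9 as an enthalpy, 91.4 as a free energy (harmonic, 1 atm), 91.4 as a free energy (low modes after Grimme, 1 M).

Both drawings have a single molecule on the left of the arrow. Moving the standard state from 1 atm to 1 M leaves both free-energy barriers as they are: in each reaction one species goes in and one saddle point comes out. What is left of the last step once the standard state is set aside, -0.2 in the first reaction and 0.0 kcal/mol in the second, is the low modes' treatment after Grimme.

The two barriers lie within 1.0 kcal/mol of each other at both ends of the series, in electronic energy and in free energy (low modes after Grimme, 1 M). Zero-point energy changes the first reaction's barrier less the second's by +1.0, the step to enthalpy by 0.0, the step to free energy by +0.5 and the last step by -0.2 kcal/mol: +1.3 kcal/mol in all, from -0.6 kcal/mol in electronic energy to +0.7 kcal/mol in free energy (low modes after Grimme, 1 M); a plus raises the first reaction's barrier against the second's. No other step moves the gap as far as zero-point energy does; among pairs of this kind (a hydrogen at the changing bonds in one reaction alone; both from one molecule to more than one) drawn as this one is, computed alike, in which one step leads at all, it is that step in 81 of every 100. Adding zero-point energy moves the second reaction's barrier by -5.1 and the first reaction's by -4.1 kcal/mol: the second reaction's step is the lower by 1.0 kcal/mol.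

C5-H5 sits on a methyl group at the isopropyl end of the chain in the second reaction, at the opposite end from C2, the carbon that takes up H5. Above 2,500 cm-1 the first reaction has seven modes in the reactant and seven at the saddle point, the second thirteen and twelve; in both the first count equals the number of bonds to hydrogen atoms; in the second reaction one bond to hydrogen breaks, C5-H5, and one such mode is missing at the saddle point; in the first reaction none breaks and none is missing.

With the stretches of every bond to hydrogen in both drawings kept apart from everything else, the modes above 2,500 cm-1 move the first reaction's barrier by -0.3 and the second's by -4.3 kcal/mol: the second reaction's part is the lower by 4.0 kcal/mol; all other modes together move the first's by -3.8 and the second's by -0.8 kcal/mol.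

Back at the two drawings, where one hydrogen changes partner in the second reaction and every hydrogen of the first reaction stays put, in this pair, as in 82 of 100 of its kind, the lower zero-point step is that of the reaction with a hydrogen among the atoms whose bonds form or break; here every pair of the kind is counted, whichever step leads, and only the two zero-point steps are compared. Stretches of bonds to hydrogen make up the modes above 2,500 cm-1; the second reaction's saddle point has one such stretch fewer than the reactant, that of the bond to hydrogen that breaks, and that stretch's zero-point energy comes off the barrier; of the 4.0 kcal/mol that the modes above 2,500 cm-1 put between the two zero-point steps, all other modes together take back 3.0 kcal/mol.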